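Take the reaction as drawn and read off what sits at each reacting atom: `[CH:5]#[N+:9][S-:6].C[C:3](C)=[CH:7]c1cccc(F)c1>>C[C:3]1(C)[CH:5]=[N:9][S:6][C@@H:7]1c1cccc(F)c1`. The step drawn here, read from left to right, is a 1,3-dipolar cycloaddition of a nitrile sulfide to an alkene.

What does `[CH:5]#[N+:9][S-:6]` carry along its chain? C5 bears one hydrogen and is joined to N9 by a triple bond. N9 stands in the middle, with a formal plus charge and no substituent of its own. S6 is the far end of the chain, bonded to N9 alone, and it bears a formal minus charge.

Now the partner, `C[C:3](C)=[CH:7]c1cccc(F)c1`. Its double bond runs between C3 and C7. C3 bears two methyl groups and no hydrogen. C7 bears one hydrogen and a phenyl ring, and that ring carries a fluorine meta to the position where C7 is attached.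

Which end of the chain meets which end of the alkene? The drawing tells you: C5, the carbon end, bonds to the dimethyl carbon C3, and S6, the sulfur end, bonds to C7, the carbon with the phenyl ring. Two bonds form in this step, C5-C3 and S6-C7. C5-N9 drops from a triple to a double bond, and C3-C7 drops to a single bond. No bond breaks.

And the product? It holds a new five-membered ring, and the formal charges are gone. C3 is now a ring carbon bearing two methyl groups and no hydrogen, and C7 is a stereocentre bearing sulfur, hydrogen and the fluorinated phenyl ring.

The geometries come from B3LYP-D3(BJ)/def2-SVP; the barriers, electronic energies in the gas phase, count from the separated molecules. From B3LYP/def2-SVP to B3LYP-D3(BJ)/def2-SVP this step's barrier goes from 15.5 kcal/mol to 6.3 kcal/mol: by -9.2 kcal/mol. Over 453 steps of the class, computed alike, that change has a median of -9.6 kcal/mol; its middle eight tenths run from -11.5 kcal/mol to -7.5 kcal/mol: this step lies inside that span. What to allow for on a next step of this class computed alike: 2.1 kcal/mol around the barrier at B3LYP/def2-SVP with the class's median added, as in eight of ten or more of these steps. For this step too the sum came within the allowance: 5.9 kcal/mol, 0.4 kcal/mol from its barrier at B3LYP-D3(BJ)/def2-SVP.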